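`Cl[C:9]1=[CH:6][CH:4]=[CH:7]CC1.COC(=O)[C:8]#[C:3]C(F)(F)F`

Let us start on the board with the ring of six atoms in which the bonds change, C9, C6, C4, C7, C8 and C3, here in the labelled reaction: `Cl[C:9]1=[CH:6][CH:4]=[CH:7]CC1.COC(=O)[C:8]#[C:3]C(F)(F)F>>COC(=O)[C:8]1=[C:3](C(F)(F)F)[C@:9]2(Cl)CC[C@H:7]1[CH:4]=[CH:6]2`. As drawn, from left to right, this step is a Diels-Alder reaction with an alkyne as the dienophile. Turning an acyl group about its bond to the alkyne carbon can give more than one saddle point, and only one of them is given here, so its barrier is not shown to be the lowest; in a check of twelve reactions of ester and ketone alkynes (b3lyp-d3bj with def2-svp, three starts each, one group turned) two or three were found, the next about as high as the lowest on ten.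

Now we read the structures. In the ring on the left, C9 carries the chlorine, C9 and C6 share a double bond, C4 and C7 share another, and two methylene groups link C7 back to C9. In the alkyne, C8 carries the ester group and C3 carries the trifluoromethyl group. Two bonds form, C9-C3 and C7-C8. C9-C6 and C4-C7 drop to single bonds, and C6-C4 rises to a double bond. C3-C8 is triple on the left and double on the right. In the product, three bridges of two carbons each join C9 and C7: C3 and C8, C6 and C4, and the two methylene groups.

That much stands on the board. What we want now is a height, and one saddle point can be quoted as several numbers. How high does the saddle point stand? How much does that height move when we change the level of theory and keep the structures? Does the medium move it? And what energy separates the two ends of the path?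

Before we write an energy, we fix the convention: unless something else is named, an energy here is an electronic energy at ωB97M-V/def2-TZVP on geometries from B3LYP-D3(BJ)/def2-SVP in the gas phase and a barrier is counted from the separated molecules. In those terms the step has a barrier that comes to 15.4 kcal/mol above the separated molecules, in electronic energy at ωB97M-V/def2-TZVP//B3LYP-D3(BJ)/def2-SVP in the gas phase.

Now we line up the levels on the board: the barrier in electronic energy above the separated molecules in the gas phase, always with the saddle point and the minima on both sides as optimised at B3LYP-D3(BJ)/def2-SVP, comes to 8.8 kcal/mol at B3LYP-D3(BJ)/def2-SVP, 13.2 kcal/mol at B3LYP-D3(BJ)/def2-TZVP, 12.7 kcal/mol at M06-2X/6-311+G(d,p), 11.6 kcal/mol at PBE0-D3(BJ)/def2-TZVP and 15.4 kcal/mol at ωB97M-V/def2-TZVP. We take each one in turn against the level of the geometries. From B3LYP-D3(BJ)/def2-SVP to B3LYP-D3(BJ)/def2-TZVP//B3LYP-D3(BJ)/def2-SVP the barrier, counted from the separated molecules, rises by 4.4 kcal/mol; both barriers are in electronic energy in the gas phase. Next, from B3LYP-D3(BJ)/def2-SVP to M06-2X/6-311+G(d,p)//B3LYP-D3(BJ)/def2-SVP the barrier, counted from the separated molecules, rises by 3.9 kcal/mol; both barriers are in electronic energy in the gas phase. Then, from B3LYP-D3(BJ)/def2-SVP to PBE0-D3(BJ)/def2-TZVP//B3LYP-D3(BJ)/def2-SVP the barrier, counted from the separated molecules, rises by 2.8 kcal/mol; both barriers are in electronic energy in the gas phase.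

Last comes the question of the medium, one solvent at a time. For the opening model, at B3LYP-D3(BJ)/def2-SVP, in electronic energy, a conductor-like polarizable continuum model of acetonitrile in place of the gas phase moves the barrier, counted from the separated molecules, by 0.5 kcal/mol: the two values count as about the same. Beside it, at B3LYP-D3(BJ)/def2-SVP, in electronic energy, the SMD (solvation model based on density) continuum model of acetonitrile in place of the gas phase moves the barrier, counted from the separated molecules, by 0.2 kcal/mol: the two values count as about the same. Turning to the other solvent, at B3LYP-D3(BJ)/def2-SVP, in electronic energy, a conductor-like polarizable continuum model of toluene in place of the gas phase moves the barrier, counted from the separated molecules, by 0.2 kcal/mol: the two values count as about the same. Beside that, at B3LYP-D3(BJ)/def2-SVP, in electronic energy, the SMD (solvation model based on density) continuum model of toluene in place of the gas phase raises the barrier, counted from the separated molecules, by 1.1 kcal/mol.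

Where does the step lead? The step has a reaction energy that comes to -51.3 kcal/mol between the minima at the two ends of the path, in electronic energy at ωB97M-V/def2-TZVP//B3LYP-D3(BJ)/def2-SVP in the gas phase. The same step shows a reaction energy that comes to -47.7 kcal/mol between the minima at the two ends of the path, in electronic energy at B3LYP-D3(BJ)/def2-SVP in the gas phase.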